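`C[N:3]([C:1](C(F)F)=[O:6])[SiH:2](C)C`

Both molecules carry a dimethylsilyl group and a methyl group on N3, and N3 is joined to the carbonyl carbon C1, which bears O6. The one change sits on C1: a difluoromethyl group in `C[N:3]([C:1](=[O:6])C(F)F)[SiH:2](C)C`, a 4-bromophenyl group in `C[N:3]([C:1](=[O:6])c1ccc(Br)cc1)[SiH:2](C)C`. The silyl group moves from N3 to O6: Si2-O6 forms, Si2-N3 breaks, N3-C1 rises to a double bond and C1-O6 drops to a single bond. The varied group therefore stands on the atom shared by N3-C1 and C1-O6, next to both N3 and O6.

Which member should have the lower barrier? From the structures the forecaster pictured a negative charge spread over the nitrogen-carbon-oxygen unit at the transition state. Two fluorines close to C1 should stabilize that unit and lower the transition state relative to the reactant. The forecaster reasoned that the 4-bromophenyl ring would stabilize the reactant by conjugation and would give up part of that at the transition state. Its pull through the ring should be much weaker than that of the fluorines. The forecaster expected the difluoromethyl member to have the lower barrier, and it guessed a definite gap in that member's favour.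

Unless something else is named, an energy here is an electronic energy at ωB97M-V/def2-TZVP on geometries from B3LYP-D3(BJ)/def2-SVP in the gas phase, and a barrier is counted from the reactant at its lowest located minimum. The blind forecast that the difluoromethyl member would have the lower barrier does not hold: the barrier in electronic energy above the reactant at its lowest located minimum at ωB97M-V/def2-TZVP//B3LYP-D3(BJ)/def2-SVP in the gas phase for the difluoromethyl member, 16.4 kcal/mol, is higher than that for the 4-bromophenyl member, 12.7 kcal/mol. On the width of the gap, the blind forecast of 2.0 kcal/mol for the gap by which the difluoromethyl member would lie below the other, both barriers taken in electronic energy above the reactant at its lowest located minimum at ωB97M-V/def2-TZVP//B3LYP-D3(BJ)/def2-SVP in the gas phase, came out 5.7 kcal/mol too large.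

How far apart do the two members sit in the calculation? The barrier in electronic energy above the reactant at its lowest located minimum at ωB97M-V/def2-TZVP//B3LYP-D3(BJ)/def2-SVP in the gas phase of the 4-bromophenyl member lies 3.7 kcal/mol below that of the difluoromethyl member.

What do the two transition states look like? Charges are IAO charges and bond orders are Wiberg bond orders in the IAO basis, at B3LYP-D3(BJ)/def2-SVP. C1 is bonded to N3, and the breaking bond Si2-N3 is the one to look at now. The optimised structure of the difluoromethyl member has an Si2-N3 distance of 2.04 Å at the transition state of the difluoromethyl member, and the 4-bromophenyl member has an Si2-N3 distance of 2.01 Å at the transition state of the 4-bromophenyl member. On the nitrogen itself, the calculation places -0.34 e on N3 at the transition state of the difluoromethyl member and -0.36 e on N3 at the transition state of the 4-bromophenyl member.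

O6 is the atom that receives Si2. The two members are about the same in the Si2-O6 distance, the charge on Si2 and the charge on O6, all at the transition state.

Where does each transition state stand on the path? The transition state is central in both members.

And where does the step end? The reaction energy in electronic energy between the separate, relaxed molecules of the two sides at ωB97M-V/def2-TZVP//B3LYP-D3(BJ)/def2-SVP in the gas phase for the difluoromethyl member, 2.7 kcal/mol, and that for the 4-bromophenyl member, 1.8 kcal/mol, are about the same.

For the method that supplied the geometries, the barrier in electronic energy above the reactant at its lowest located minimum at B3LYP-D3(BJ)/def2-SVP in the gas phase for the difluoromethyl member, 18.4 kcal/mol, is higher than that for the 4-bromophenyl member, 14.2 kcal/mol.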